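`Br[c:7]1o[cH:8][cH:1][cH:9]1.c1csc([CH:2]=[O:6])c1>>Br[C@:7]12O[C@H:8]([CH:1]=[CH:9]1)[C@@H:2](c1cccs1)[O:6]2`

`CO[c:7]1o[cH:8][cH:1][cH:9]1.c1csc([CH:2]=[O:6])c1>>CO[C@:7]12O[C@H:8]([CH:1]=[CH:9]1)[C@@H:2](c1cccs1)[O:6]2`

As drawn, from left to right, either reaction is a hetero-Diels-Alder reaction of a diene with a heterodienophile.

Both reactions share the heterodienophile, a thiophene aldehyde in which C2 carries the thiophene ring and is doubly bonded to O6. Both also share the four diene carbons of a furan ring, C7, C9, C1 and C8, with the ring oxygen linking C7 and C8. In each reaction two bonds form: C8-C2 and C7-O6. No bond breaks. C8-C1, C9-C7 and C2-O6 each drop to a single bond, and C1-C9 rises to a double bond. The one group that is changed sits on C7, an atom that gains a bond: in the bromo member the diene is a bromofuran, with bromine on C7, and in the methoxy member it is a methoxyfuran, with a methoxy group joined to C7 through its oxygen. Each product is a bridged bicycle with C7 and C8 as bridgeheads, spanned by the former ring oxygen, by C9 and C1, and by O6 and C2. Its six-membered ring runs through C7, C9, C1, C8, C2 and O6. The changed group stays on bridgehead C7, and the thiophene ring stays on C2.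

The zero of both barriers is the separated molecules; each structure is the one optimised at B3LYP-D3(BJ)/def2-SVP, whatever the level of its energy; two barriers that lie 1.0 kcal/mol or less apart count as too close to call; the numbers compared are electronic energies in the gas phase.

At B3LYP-D3(BJ)/def2-SVP the calculation gives 26.9 kcal/mol for the bromo member and 16.5 kcal/mol for the methoxy member; the methoxy member's is the lower by 10.4 kcal/mol.

The barriers at ωB97M-V/def2-TZVP are 27.1 kcal/mol for the bromo member and 17.1 kcal/mol for the methoxy member; the methoxy member's is the lower by 10.0 kcal/mol.

Going from B3LYP-D3(BJ)/def2-SVP to ωB97M-V/def2-TZVP, the barrier of the bromo member moves by +0.2 kcal/mol, that of the methoxy member by +0.6 kcal/mol; the gap between the two, counted as the methoxy member's barrier less the bromo member's, changes from -10.4 kcal/mol to -10.0 kcal/mol, by 0.4 kcal/mol.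

Among 509 counted pairs that 516 reactions of the class form, the same change of level moves a barrier by 5.1 kcal/mol in the median and a pair's gap by 0.5 kcal/mol, sizes without sign; eight of ten gaps move by 0.9 kcal/mol or less; counted over the 357 pairs whose gap is called at B3LYP-D3(BJ)/def2-SVP: the same order at ωB97M-V/def2-TZVP in 331, the other order in 1, too close to call in 25; the count holds this pair too.

As for a further pair of this class, the gap at B3LYP-D3(BJ)/def2-SVP carries over to ωB97M-V/def2-TZVP as it is, within 0.9 kcal/mol in eight cases of ten; the barriers themselves move at least twice as far: 5.1 kcal/mol in the median against 0.5 kcal/mol; these numbers leave aside how near either level comes to the truth.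

For this pair the gap's move is 0.4 kcal/mol: within the 0.9 kcal/mol of eight in ten; the order of the two holds, with the methoxy member the lower at B3LYP-D3(BJ)/def2-SVP as at ωB97M-V/def2-TZVP.

How often such an estimate holds was counted on some computed cases of the class; for further cases it may hold less often.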